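On seeing `C[N:6]1[C:5](N)([OH:4])[C:2]1(C)O>>C/[N:6]=[C:5](/N)[C:2](C)(O)[OH:4]`, the forecaster thought of a ring opening coupled to a shift of a hydroxyl group. The reactant holds a three-membered ring of N6, C5 and C2. N6 carries a methyl group, C5 carries the amino group and the hydroxyl oxygen O4, and C2 carries a methyl group and a second hydroxyl group. In the product C2 bears two hydroxyl groups, N6 and C5 are joined by a double bond, and the amino group stays on C5. So C2-O4 forms, C2-N6 and C5-O4 break, and C5-N6 rises to a double bond.

The forecaster pictured C2-N6 stretching while the lone pair on N6 pushed electron density toward C5 and O4 slid across to C2. The hydroxyl group on C2 should moderate the electron deficiency developing there. N6 and the amino group should stabilise the double-bond character emerging at C5. The forecaster inferred that the shift would be assisted from both sides. Even so, the forecaster reasoned that a neutral shift of an oxygen group through a bridged arrangement would still face a barrier with no external acid or base at hand. The forecaster expected C2-N6 to be largely broken at the transition state since opening it would drive the migration. O4 should sit roughly midway between the two carbons in a bridged geometry, which would leave C5-O4 clearly stretched. The forecaster concluded that a symmetric bridge and a ring bond largely but incompletely gone would make the transition state central.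

Now the energy of the step. Energies are given in electronic energy at ωB97M-V/def2-TZVP//B3LYP-D3(BJ)/def2-SVP in the gas phase, unless something else is named, and a barrier is counted from the minimum at the reactant end of the path. The calculation gives a 58.6 kcal/mol barrier in electronic energy above the minimum at the reactant end of the path at ωB97M-V/def2-TZVP//B3LYP-D3(BJ)/def2-SVP in the gas phase. The blind forecast of 33.0 kcal/mol for the barrier in electronic energy above the minimum at the reactant end of the path at ωB97M-V/def2-TZVP//B3LYP-D3(BJ)/def2-SVP in the gas phase was 25.6 kcal/mol too low. The same path carries a -19.2 kcal/mol reaction energy in electronic energy between the minima at the two ends of the path at ωB97M-V/def2-TZVP//B3LYP-D3(BJ)/def2-SVP in the gas phase.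

The geometry comes next. The ring bond enters with C2-N6 at 1.47 Å at the reactant end of the path and reaches C2-N6 at 2.43 Å at the transition state. The forecast of 2.15 Å for C2-N6 was 0.28 Å too short. At the other carbon the optimised structures have C5-O4 at 1.39 Å at the reactant end of the path and C5-O4 at 1.70 Å at the transition state. The forecast of 1.95 Å for C5-O4 was 0.25 Å too long. The incoming oxygen shows C2-O4 at 2.21 Å, and the path closes with C2-O4 at 1.42 Å at the product end of the path. At the transition state O4 thus sits nearer to C5 than the forecaster's roughly midway position.

Bond orders describe the same saddle point in another way. Charges are IAO charges and bond orders are Wiberg bond orders in the IAO basis, at B3LYP-D3(BJ)/def2-SVP. The two bonds that break show a C2-N6 bond order of 0.19 at the transition state and a C5-O4 bond order of 0.51. The bond that forms shows a C2-O4 bond order of 0.22, beside a C5-N6 bond order of 1.39 for the link between N6 and C5. C2-N6 has made 84% of its change in bond order; C5-O4 has made 49% of its change in bond order. C2-O4 has made 20% of its change in bond order. Along the path C2-N6 changes before C2-O4, and along the path C2-N6 changes before C5-O4. Along the path the bonds change in one stage. The saddle point has a synchronicity of 0.68 at the transition state. Oxygen O4 carries -0.54 e on O4 at the reactant end of the path and then -0.66 e on O4 at the transition state. Nitrogen N6 carries -0.32 e on N6 at the reactant end of the path and then -0.46 e on N6 at the transition state. The three forming and breaking bonds have made 51% of their change in bond order on average. Turning to the position of the saddle point on the path, the blind forecast that the transition state would be central holds: the saddle point is central.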